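`CC[C:9]1=[CH:5][CH:1]=[CH:2]C1.N#C[C:4]#[CH:6]`

What changes in this step, atom by atom, and what can I carry over to a further step of its class?

Start at the reacting atoms. An ethyl group sits on C9 of `CC[C:9]1=[CH:5][CH:1]=[CH:2]C1`, and a cyano group sits on C4 of `N#C[C:4]#[CH:6]`, whose other alkyne carbon, C6, carries a hydrogen. The right side holds one molecule, `CC[C@:9]12C[C@H:2]([CH:1]=[CH:5]1)[CH:6]=[C:4]2C#N`. As drawn, from left to right, this step is a Diels-Alder reaction with an alkyne as the dienophile.

Now take the left side bond by bond. The first molecule is a five-membered carbon ring in which a methylene carbon links C2 and C9. Its double bonds are C9-C5 and C1-C2, and the single bond C5-C1 joins them. In the alkyne, C4-C6 is a triple bond.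

On the product side, two bonds are new: C9-C4 and C2-C6. No bond is gone outright. C9-C5 drops to a single bond, C1-C2 drops to a single bond, and C5-C1 rises to a double bond. C4-C6 is drawn as a double bond in the product. A new six-membered ring runs through C9, C4, C6, C2, C1 and C5, and the methylene carbon forms a one-carbon bridge across it, between C9 and C2. In the product, C9 has four carbon neighbours: the ethyl group's carbon, the methylene carbon, C5 and C4. C2 has the methylene carbon, C1, C6 and one hydrogen.

Both levels are run on one set of geometries, from B3LYP-D3(BJ)/def2-SVP; all energies are electronic energies in the gas phase; each reaction energy is taken between the separate, relaxed molecules of the two sides.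

For this step the calculation gives a reaction energy of -38.6 kcal/mol at B3LYP-D3(BJ)/def2-SVP and of -32.7 kcal/mol at B3LYP-D3(BJ)/def2-TZVP; the shift is +5.9 kcal/mol.

In this class, with 121 steps counted, the median shift is +5.7 kcal/mol and eight of ten fall between +4.9 kcal/mol and +8.3 kcal/mol; among those counted, this step lies inside that span.

For a further step in this class, the reaction energy at B3LYP-D3(BJ)/def2-TZVP is estimated as the one at B3LYP-D3(BJ)/def2-SVP plus 5.7 kcal/mol; 2.6 kcal/mol is the margin, as far as that span reaches from the median; it is the shift's spread that the margin measures: how near either level comes to the true value is another matter.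

On this step: -38.6 kcal/mol plus 5.7 kcal/mol gives -32.9 kcal/mol, where B3LYP-D3(BJ)/def2-TZVP gives -32.7 kcal/mol, a gap of 0.2 kcal/mol, inside the margin.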